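What could the forecaster see? The structures, the bonds that change, the level and the medium. It could not see one number of the calculation. I begin where it began, with the step as drawn: `C/[N+:9]([CH2-:7])=[CH:2]/[C:8](C)=O.C=CC[CH:5]=[CH2:3]>>C=CC[C@@H:5]1[CH2:7][N:9](C)[C@@H:2]([C:8](C)=O)[CH2:3]1`.

As drawn, from left to right, this step is a 1,3-dipolar cycloaddition of an azomethine ylide to an alkene.

Partner A is `[CH2-:7]/[N+:9](C)=[CH:2]\[C:8](C)=O`, which bears C2, C7, C8 and N9, and partner B is `C=CC[CH:5]=[CH2:3]`, which bears C3 and C5.

I read the drawing. Partner A has a chain of three atoms, C7, N9 and C2. An acetyl group hangs on C2, and C8 is its carbonyl carbon. Partner B has two double bonds, and only one of them reacts, C3-C5. The allyl chain sits on C5. Two bonds form: C2-C3 and C7-C5. C3-C5 drops to a single bond, and so does C2-N9. The product has a five-membered ring with one nitrogen in it, and the second double bond of partner B stands untouched beside that ring.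

Now the forecaster's line of thought. It reasoned from the acetyl group on C2. It expected that group to pull electron density from its end of the chain. It thought C7 would then be the more nucleophilic carbon. The forecaster inferred that C7-C5 would be the main contact. It expected C7-C5 to be somewhat shorter than C2-C3 at the transition state. The forecaster guessed a barrier from a stabilized dipole meeting an alkene with no activating group. It pictured both bonds moved partway toward the product. It concluded that the transition state would be central.

Now the calculation, one item at a time. Geometry comes before energy. I take C2-C3 now. The optimised saddle point has a C2-C3 distance of 2.50 Å at the transition state. The forecast of 2.35 Å for C2-C3 was 0.15 Å too short, which counts as a hit.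

C7-C5 is the next distance to settle. The same structure has a C7-C5 distance of 2.23 Å. The forecast of 2.22 Å for C7-C5 was 0.01 Å too short, which counts as a hit.

I want a yardstick for those two distances. Beside them I set a C2-C3 distance of 1.55 Å at the product end of the path and a C7-C5 distance of 1.54 Å. The saddle point carries a single imaginary frequency of 352i cm-1. The path has a single stage.

Next, the height of the pass. I need the convention for that. Energies are given in electronic energy at ωB97M-V/def2-TZVP//B3LYP-D3(BJ)/def2-SVP in the gas phase and a barrier is counted from the complex of the two partners, unless something else is named.

What does it cost to bend the partners, and what comes back between them? The 10.8 kcal/mol of electronic energy to distort partner A, the 8.5 kcal/mol of electronic energy to distort partner B and the electronic interaction energy of -16.4 kcal/mol between them add up to the barrier of 2.9 kcal/mol in electronic energy above the separated molecules at B3LYP-D3(BJ)/def2-SVP in the gas phase.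

The calculation puts the step at a barrier of 10.8 kcal/mol above the complex of the two partners, in electronic energy at ωB97M-V/def2-TZVP//B3LYP-D3(BJ)/def2-SVP in the gas phase. The blind forecast of 17.0 kcal/mol for the barrier in electronic energy above the complex of the two partners at ωB97M-V/def2-TZVP//B3LYP-D3(BJ)/def2-SVP in the gas phase was 6.2 kcal/mol too high.

The far end of the path still needs a number. The step as a whole carries a -52.1 kcal/mol reaction energy between the minima at the two ends of the path, in electronic energy at ωB97M-V/def2-TZVP//B3LYP-D3(BJ)/def2-SVP in the gas phase.

One question remains: the look of the transition state. I fix my terms. By bond order is meant the Wiberg bond order in the IAO basis, by charge the IAO charge, at B3LYP-D3(BJ)/def2-SVP.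

I start with the old bonds. Here I find a bond order of 1.58 for C3-C5 at the transition state and a bond order of 1.34 for C7-N9.

Then the new ones. The saddle point has a bond order of 0.25 for C2-C3 and a bond order of 0.36 for C7-C5.

Those orders need a scale, from one end of the path to the other. C2-C3 has made 24% of its change in bond order. C7-C5 has made 35% of its change in bond order. The two forming bonds have made 29% of their change in bond order on average. The blind forecast that the transition state would be central does not hold: this is an early transition state. This step's numbers are for its endo transition state, which lies above the exo one.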